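`CC(C)(C)[C+]([CH:4]=[CH2:6])[CH:8]=[CH2:9]>>CC(C)(C)C1=[CH:8][CH2:9][CH2:6][CH+:4]1`

`Fc1c(F)c(F)c([C+]([CH:4]=[CH2:6])[CH:8]=[CH2:9])c(F)c1F>>Fc1c(F)c(F)c(C2=[CH:8][CH2:9][CH2:6][CH+:4]2)c(F)c1F`

As drawn, from left to right, either reaction is a 4 pi electrocyclic ring closure of a pentadienyl cation.

The single change between the two: the substituent on the central cationic carbon is a tert-butyl group in the tert-butyl member and a pentafluorophenyl group in the pentafluorophenyl member. The rest of the two drawings is identical. Each reactant is a chain of five carbons with the positive charge drawn on the middle one. That carbon carries two vinyl arms: in one, C4-C6 is drawn double; in the other, C8-C9 is drawn double, and C6 and C9 are the methylene ends. The tert-butyl group is attached through its quaternary carbon, which bears three methyl groups. The pentafluorophenyl group is attached through one carbon of a six-membered ring, and each of the other five ring carbons bears a fluorine.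

For both reactions, C6-C9 forms and joins the two chain ends, so a ring closes. No bond breaks outright. C4-C6 drops to a single bond, and so does C8-C9. The changed group sits on the central carbon, which is bonded to C4 and C8, so it stands next to those two atoms. C6 and C9, the atoms of the new bond, lie one bond beyond them.

Each product is a cyclopentenyl cation with the group still on a ring carbon. That carbon is now drawn double to C8, and the positive charge is drawn on C4.

One set of geometries, from B3LYP-D3(BJ)/def2-SVP, serves both kinds of energy, and the harmonic frequencies come from there too; at 1.0 kcal/mol or less a gap counts as too close to call; the zero of both barriers is the reactant at its lowest located minimum; the numbers compared are barriers at B3LYP-D3(BJ)/def2-SVP in the gas phase; a zero-point-corrected energy holds the electronic energy and the zero-point energy of the harmonic vibrations.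

The tert-butyl member's barrier stands at 7.8 kcal/mol and the pentafluorophenyl member's at 9.4 kcal/mol in electronic energy: the tert-butyl member has the lower barrier, by 1.6 kcal/mol.

In the zero-point-corrected energy the barrier is 7.3 kcal/mol for the tert-butyl member and 8.8 kcal/mol for the pentafluorophenyl member; between the two lies a gap of 1.5 kcal/mol, the tert-butyl member being the lower.

The tert-butyl member's barrier moves by -0.5 kcal/mol from electronic energy to the zero-point-corrected energy, the pentafluorophenyl member's by -0.6 kcal/mol: the gap (the pentafluorophenyl member's barrier less the tert-butyl member's) goes from +1.6 kcal/mol to +1.5 kcal/mol and so moves by 0.1 kcal/mol.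

Among 44 counted pairs that 31 reactions of the class form, a barrier's move has a median size of 0.6 kcal/mol, a gap's move one of 0.1 kcal/mol, and eight of ten gaps move by no more than 0.3 kcal/mol; where the gap is called in electronic energy, in 39 pairs, the order holds in the zero-point-corrected energy in 39, turns in none and is too close to call in none; this pair is one of those counted.

When a further pair of the class is taken up, take the gap in electronic energy as the estimate of the gap in the zero-point-corrected energy, usually to within 0.3 kcal/mol; the barriers themselves move at least twice as far: 0.6 kcal/mol in the median against 0.1 kcal/mol; what is counted is what the change of the kind of energy does to a pair's gap, not the error of the harmonic treatment.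

Here the gap moves by 0.1 kcal/mol, which is within the allowance of 0.3 kcal/mol; the tert-butyl member has the lower barrier in electronic energy and in the zero-point-corrected energy alike: the order holds.

How often such an estimate holds was counted on some computed cases of the class; for further cases it may hold less often.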